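`CC(=O)[N-:7][N+:2](C)=[CH2:5].C/[CH:3]=[CH:1]/C=O`

Bonds to make: C5-C3 forms and N7-C1 forms. C5-N2 drops to a single bond, and C3-C1 drops to a single bond. Nothing is broken outright.

I check the partners. One is `CC(=O)[N-:7][N+:2](C)=[CH2:5]`. Its methylene end C5 is doubly bonded to the positive N2, and N2 is bonded to the negative N7, which carries the acetyl group. The other is `C/[CH:3]=[CH:1]/C=O`. C3 carries the methyl group, C1 carries the aldehyde group. So the three atoms C5, N2, N7 meet the two atoms C3, C1. The product is `CC(=O)[N:7]1[N:2](C)[CH2:5][C@H:3](C)[C@H:1]1C=O`, a ring of five atoms, with the aldehyde carbon next to the acylated nitrogen.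

The saddle point located in the calculation is exo, with the enal s-cis. The saddle point and the minima on both sides were optimised at B3LYP-D3(BJ)/def2-SVP. Every other level is a single point on those structures.

Now I need energies, and I fix the convention: the level is B3LYP-D3(BJ)/def2-SVP in the gas phase and the energies are given in electronic energy, unless something else is named; a barrier is counted from the separated molecules.

What is open? How high is the barrier, and by how much does the number differ once another level is applied to the same structures? I take the levels one at a time, shifts before values.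

I begin by keeping the basis set and exchanging the functional: set against B3LYP-D3(BJ)/def2-SVP, PBE0-D3(BJ)/def2-SVP//B3LYP-D3(BJ)/def2-SVP lowers the barrier, counted from the separated molecules, by 1.3 kcal/mol, both in electronic energy in the gas phase.

Next I keep the functional of the geometry and exchange the basis set: set against B3LYP-D3(BJ)/def2-SVP, B3LYP-D3(BJ)/def2-TZVP//B3LYP-D3(BJ)/def2-SVP raises the barrier, counted from the separated molecules, by 5.4 kcal/mol, both in electronic energy in the gas phase.

Then come the two range-separated levels. For one of them, set against B3LYP-D3(BJ)/def2-SVP, ωB97X-D/def2-TZVP//B3LYP-D3(BJ)/def2-SVP raises the barrier, counted from the separated molecules, by 7.5 kcal/mol, both in electronic energy in the gas phase.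

For the other, set against B3LYP-D3(BJ)/def2-SVP, ωB97M-V/def2-TZVP//B3LYP-D3(BJ)/def2-SVP raises the barrier, counted from the separated molecules, by 7.3 kcal/mol, both in electronic energy in the gas phase.

Those are the shifts. What are the barriers themselves? I commit to the values: with the saddle point and the minima on both sides kept as optimised at B3LYP-D3(BJ)/def2-SVP, the barrier in electronic energy above the separated molecules in the gas phase comes to 3.9 kcal/mol at B3LYP-D3(BJ)/def2-SVP, 9.3 kcal/mol at B3LYP-D3(BJ)/def2-TZVP, 2.6 kcal/mol at PBE0-D3(BJ)/def2-SVP, 11.2 kcal/mol at ωB97M-V/def2-TZVP and 11.5 kcal/mol at ωB97X-D/def2-TZVP.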